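`Clc1ccc(/[CH:8]=[S+:7]/[O-:2])cc1.C[C:4]#[C:3]C(F)F`

Start with the sulfine as drawn. Its carbon C8 carries one hydrogen and a para-chlorophenyl ring, and a double bond joins it to S7. S7 in turn carries O2, and the drawing puts a formal positive charge on S7 and a formal negative charge on O2. The alkyne has two different ends: C3 bears a difluoromethyl group and C4 bears a methyl group. Neither alkyne carbon carries a hydrogen.

The reaction as drawn is `Clc1ccc(/[CH:8]=[S+:7]/[O-:2])cc1.C[C:4]#[C:3]C(F)F>>C[C:4]1=[C:3](C(F)F)[C@H:8](c2ccc(Cl)cc2)[S:7][O:2]1`. The step drawn here, read from left to right, is a 1,3-dipolar cycloaddition of a sulfine (a thiocarbonyl oxide) to an alkyne.

Two new bonds form, C8-C3 and O2-C4. So C8 meets the alkyne end with the difluoromethyl group, and O2 meets the end with the methyl group. Each alkyne carbon takes on one new bond, and the two atoms that supply the partners are C8 and O2, with S7 between them. C8-S7 drops to a single bond, and the triple bond between C3 and C4 stands as a double bond in the product. The product holds a ring of five atoms, with sulfur and oxygen side by side. What the drawing leaves open is the height of the transition state and its place on the path.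

Energies are given in electronic energy at B3LYP-D3(BJ)/def2-SVP in the gas phase, unless something else is named, and a barrier is counted from the complex of the two partners. The bond orders are of Wiberg's kind, in the IAO basis and the charges are IAO charges.

The atoms to watch are C8 with C3, and O2 with C4. How far apart do they stand at a point near the start of the stretch, and what is the energy there? 1% into the stretch of the path in which the bonds change, the electronic energy at B3LYP-D3(BJ)/def2-SVP in the gas phase stands at 8.2 kcal/mol above the complex of the two partners; C8-C3 is 2.67 Å long (bond order 0.05), O2-C4 is 2.58 Å long (0.05).

Where does the transition state lie along that stretch? The transition state comes at 41% of the stretch of the path in which the bonds change.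

How far have the two forming bonds come at that transition state? The two forming bonds have made 29% of their change in bond order at the transition state, on average: by that measure (under 40% early, over 60% late) it is early; where it lies on the way, in per cent of the stretch, is another measure.

How high does the transition state stand? The calculation finds a barrier of 16.1 kcal/mol in electronic energy above the complex of the two partners at B3LYP-D3(BJ)/def2-SVP in the gas phase. Beside it stands a barrier of 21.4 kcal/mol in electronic energy above the complex of the two partners at ωB97M-V/def2-TZVP//B3LYP-D3(BJ)/def2-SVP in the gas phase.

Along the path the bonds change in one stage.

What do the new bonds C8-C3 and O2-C4 look like once the transition state is passed? 49% into the stretch of the path in which the bonds change, the electronic energy at B3LYP-D3(BJ)/def2-SVP in the gas phase stands at 14.9 kcal/mol above the complex of the two partners; C8-C3 is 2.14 Å long (bond order 0.44), O2-C4 is 2.04 Å long (0.40). At 49% of that stretch the path is not yet at its end: the energy there lies 70.2 kcal/mol above the minimum at the product end of the path. The step has a reaction energy in electronic energy between the minima at the two ends of the path at B3LYP-D3(BJ)/def2-SVP in the gas phase that comes to -55.3 kcal/mol. Oxidised sulfur needs a larger basis than def2-SVP. With the geometries unchanged, a better level, ωB97M-V/def2-TZVP, gives this step a reaction energy of -50.1 kcal/mol.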